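We stand at the reactant end of the path, and every bond is as drawn. Here on the board is the step: `FC(F)(F)[C:5]1=[CH:9][C@H:7]([B:2]2OCCO2)[CH:8]=[CH:6]1>>FC(F)(F)[C:5]1=[CH:6][C@@H:8]([B:2]2OCCO2)[CH:7]=[CH:9]1`. Let us read the left side slowly. The carbon ring has five atoms. C7 is its one saturated carbon, and it carries a hydrogen and the boron atom B2. The boron is part of a second five-membered ring, made up of two oxygens and two carbons. C5 bears the trifluoromethyl group, and the drawing puts one double bond between C5 and C9 and another between C8 and C6.

Now the right side. B2 stands on C8, and the double bonds lie between C5 and C6 and between C7 and C9. The trifluoromethyl group stays on C5 on both sides, and the labels let us tell C7 from C8. Reading across, B2-C8 forms and B2-C7 breaks. C7-C9 rises to a double bond, and C6-C5 rises to a double bond. C8-C6 drops to a single bond, and C5-C9 drops to a single bond.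

As drawn, from left to right, this step is a [1,5]-sigmatropic shift of a boryl group around a cyclopentadiene ring. The two sides of this step are mirror images of one molecule, which a drawing without stereo marks does not show: the step is degenerate.

We agree on our conventions at the board: the level is B3LYP-D3(BJ)/def2-SVP in the gas phase, the energies are given in electronic energy and a barrier is counted from the minimum at the reactant end of the path, unless something else is named. Likewise, the bond orders are of Wiberg's kind, in the IAO basis. Three things stay open as we walk along: the height of the barrier, the place of the transition state on the path, and how far the bond orders have changed there.

We keep our eyes on B2, C7 and C8. 24% into the stretch of the path in which the bonds change, the electronic energy at B3LYP-D3(BJ)/def2-SVP in the gas phase stands at 6.4 kcal/mol above the minimum at the reactant end of the path; B2-C8 is 2.12 Å long (bond order 0.16), B2-C7 is 1.61 Å long (0.80).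

How high is the top of the climb? The calculation finds a barrier of 13.1 kcal/mol at B3LYP-D3(BJ)/def2-SVP in the gas phase, in electronic energy, above the minimum at the reactant end of the path. Right beside it stands a barrier of 13.4 kcal/mol at ωB97M-V/def2-TZVP//B3LYP-D3(BJ)/def2-SVP in the gas phase, in electronic energy, above the minimum at the reactant end of the path.

Where on the path does the transition state lie? The transition state comes at 51% of the stretch of the path in which the bonds change.

And how far have the changing bonds moved at that point? At the transition state the two forming and breaking bonds stand, on average, at 51% of their change in bond order; under 40% counts as early and over 60% as late, so it is central; the per cent of the stretch measures something else, the place on the way.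

The path runs in one stage.

Now we turn again to B2-C8 and B2-C7, on the other side of the transition state. 99% into the stretch of the path in which the bonds change, the electronic energy at B3LYP-D3(BJ)/def2-SVP in the gas phase stands at 2.7 kcal/mol above the minimum at the reactant end of the path; B2-C8 is 1.60 Å long (bond order 0.84), B2-C7 is 2.29 Å long (0.10). The path goes on beyond the point at 99% of that stretch: the energy there is still 2.6 kcal/mol above the minimum at the product end of the path. The calculation gives a 0.1 kcal/mol reaction energy at B3LYP-D3(BJ)/def2-SVP in the gas phase, in electronic energy, between the minima at the two ends of the path.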